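Student: For the step `C=[C:6]([O:9]O)[CH2:4][C:7](N)=O>>C=[C:6]=[CH2:4].N[C:7](=O)[O:9]O`, how far does the barrier depend on the kind of calculation, and what do I allow for on a next step like it?

Tutor: One bond has to be made, C7-O9, and two have to be broken, C4-C7 and C6-O9. This step is classed by the bonds that change in it: a carbon-oxygen bond forms, a carbon-carbon bond breaks, a carbon-oxygen bond breaks and a carbon-carbon single bond becomes a double bond; the other members are steps that start from one molecule, taken from two public data sets and computed anew, that share this pattern. The class takes in which changing bonds share an atom and leaves out all else in a structure; in size the members go up to 10 non-hydrogen atoms. Now read the reactant, `C=[C:6]([O:9]O)[CH2:4][C:7](N)=O`, from its middle. C6 is an alkene carbon: it carries a methylene end through its double bond, the hydroperoxy group through O9, and C4 as its third neighbour. C4 is a methylene carbon standing between C6 and C7. C7 is the carbon of a primary amide, with its amino group and its carbonyl oxygen. At the saddle point, C4, C6, O9 and C7 form a ring of four atoms. The one molecule then becomes two. C4-C6 rises to a double bond, which gives the allene `C=[C:6]=[CH2:4]`, with C6 double-bonded to both of its carbon neighbours. The hydroperoxy group now stands on C7 through O9, in `NC(=O)OO`. Gas phase, electronic energies, barriers from the minimum at the reactant end of the path; the geometries come from B3LYP-D3(BJ)/def2-SVP. 77.5 kcal/mol at B3LYP-D3(BJ)/def2-SVP, 79.5 kcal/mol at ωB97M-V/def2-TZVP: this step's barrier moves by +2.0 kcal/mol between the two. Its class, 343 steps computed alike, has a median of +3.6 kcal/mol for that change, with eight of ten from +0.9 kcal/mol to +6.6 kcal/mol: this step lies inside that span. In eight of ten or more of these steps the class's median, added to the barrier at B3LYP-D3(BJ)/def2-SVP, gave the barrier at ωB97M-V/def2-TZVP to within 3.0 kcal/mol: on a next step of the class computed alike allow for that much. If nothing is added, this step's barrier at B3LYP-D3(BJ)/def2-SVP is 2.0 kcal/mol off the one at ωB97M-V/def2-TZVP; the sum with the median, 81.1 kcal/mol, is 1.6 kcal/mol off, within the allowance. This step belongs to the 343 steps counted.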